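`C[N+:8](C)([CH2:2][CH3:9])[CH-:1][c:3]1ccccc1Cl`

In the reactant, C1 carries a negative formal charge, one hydrogen and, through C3, a benzene ring with chlorine on the neighbouring ring carbon. C1 is bonded to N8, which bears a positive formal charge, two methyl groups and an ethyl group. That ethyl group is attached through C2, and its methyl end, C9, carries H9. The chain from C1 through N8, C2 and C9 to H9 counts five atoms. The step as drawn is `C[N+:8](C)([CH2:2][CH3:9])[CH-:1][c:3]1ccccc1Cl>>[CH2:9]=[CH2:2].C[N:8](C)[CH2:1][c:3]1ccccc1Cl`. The step drawn here, read from left to right, is an alpha',beta elimination of a free ammonium ylide over five centres, the ylide carbon taking the beta hydrogen, giving an alkene and a tertiary amine. Along this chain, H9-C1 forms, H9-C9 breaks and C2-N8 breaks, while C9-C2 rises to a double bond. The two formal charges are gone from the products.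

How high is the saddle point between these two ends? And how does the number depend on the kind of energy, the method and the surrounding medium? In what follows, energies are given in electronic energy at ωB97M-V/def2-TZVP//B3LYP-D3(BJ)/def2-SVP in the gas phase, unless something else is named, and a barrier is counted from the reactant at its lowest located minimum. For the bare electronic energy, the calculation finds a barrier of 19.8 kcal/mol in electronic energy above the reactant at its lowest located minimum at ωB97M-V/def2-TZVP//B3LYP-D3(BJ)/def2-SVP in the gas phase. Zero-point energy is the vibrational energy that a molecule retains in its lowest vibrational state. The first rung of the ladder of corrections is a barrier of 16.2 kcal/mol in electronic energy with zero-point energy above the reactant at its lowest located minimum at ωB97M-V/def2-TZVP//B3LYP-D3(BJ)/def2-SVP in the gas phase. The next rung is a barrier of 16.1 kcal/mol in enthalpy above the reactant at its lowest located minimum at ωB97M-V/def2-TZVP//B3LYP-D3(BJ)/def2-SVP in the gas phase. The ladder continues with a barrier of 16.7 kcal/mol in free energy (harmonic, 1 atm) above the reactant at its lowest located minimum at ωB97M-V/def2-TZVP//B3LYP-D3(BJ)/def2-SVP in the gas phase. The treatment of the low modes comes next, with a barrier of 16.4 kcal/mol in free energy (low modes after Grimme, 1 atm) above the reactant at its lowest located minimum at ωB97M-V/def2-TZVP//B3LYP-D3(BJ)/def2-SVP in the gas phase. The standard state is the final rung: a barrier of 16.7 kcal/mol in free energy (harmonic, 1 M) above the reactant at its lowest located minimum at ωB97M-V/def2-TZVP//B3LYP-D3(BJ)/def2-SVP in the gas phase stands beside a barrier of 16.4 kcal/mol in free energy (low modes after Grimme, 1 M) above the reactant at its lowest located minimum at ωB97M-V/def2-TZVP//B3LYP-D3(BJ)/def2-SVP in the gas phase.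

The method can be exchanged as well. Keeping the structures of the saddle point and of the minima on both sides as B3LYP-D3(BJ)/def2-SVP gave them, the barrier in electronic energy above the reactant at its lowest located minimum in the gas phase is 9.9 kcal/mol at B3LYP-D3(BJ)/def2-SVP, 10.9 kcal/mol at B3LYP-D3(BJ)/def2-TZVP, 19.2 kcal/mol at M06-2X/6-311+G(d,p), 12.6 kcal/mol at PBE0-D3(BJ)/def2-SVP and 19.8 kcal/mol at ωB97M-V/def2-TZVP. Set against the geometry's own level, the shifts follow one by one. For the first comparison, in electronic energy in the gas phase, the change from B3LYP-D3(BJ)/def2-SVP to B3LYP-D3(BJ)/def2-TZVP//B3LYP-D3(BJ)/def2-SVP moves the barrier, counted from the reactant at its lowest located minimum, by 1.0 kcal/mol, which counts as about the same. For the second, in electronic energy in the gas phase, the change from B3LYP-D3(BJ)/def2-SVP to PBE0-D3(BJ)/def2-SVP//B3LYP-D3(BJ)/def2-SVP raises the barrier, counted from the reactant at its lowest located minimum, by 2.7 kcal/mol. For the third, in electronic energy in the gas phase, the change from B3LYP-D3(BJ)/def2-SVP to M06-2X/6-311+G(d,p)//B3LYP-D3(BJ)/def2-SVP raises the barrier, counted from the reactant at its lowest located minimum, by 9.3 kcal/mol.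

Continuum media come at the end of the comparison. With the weaker of the two sets of conditions named in turn, the calculation places the shifts as follows in sentences of their own. Going from the gas phase to a conductor-like polarizable continuum model of toluene at B3LYP-D3(BJ)/def2-SVP, in electronic energy, raises the barrier, counted from the reactant at its lowest located minimum, by 4.4 kcal/mol. In the second model, going from the gas phase to the SMD (solvation model based on density) continuum model of toluene at B3LYP-D3(BJ)/def2-SVP, in electronic energy, raises the barrier, counted from the reactant at its lowest located minimum, by 4.5 kcal/mol. For the other solvent, going from the gas phase to a conductor-like polarizable continuum model of acetonitrile at B3LYP-D3(BJ)/def2-SVP, in electronic energy, raises the barrier, counted from the reactant at its lowest located minimum, by 8.2 kcal/mol. Its second model completes the series: going from the gas phase to the SMD (solvation model based on density) continuum model of acetonitrile at B3LYP-D3(BJ)/def2-SVP, in electronic energy, raises the barrier, counted from the reactant at its lowest located minimum, by 9.7 kcal/mol.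

Where does the step lead, with `C=C` and `CN(C)Cc1ccccc1Cl` as products? The step has a reaction energy of -30.1 kcal/mol in electronic energy between the minima at the two ends of the path at B3LYP-D3(BJ)/def2-SVP in the gas phase. The step shows a reaction energy of -30.9 kcal/mol in electronic energy between the minima at the two ends of the path at ωB97M-V/def2-TZVP//B3LYP-D3(BJ)/def2-SVP in the gas phase.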